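I start with the drawing. `COC(=O)O[c:9]1cc[c:2]([O:5][CH2:4][CH:10]=[CH2:8])[cH:11][cH:1]1>>COC(=O)O[C:9]1=[CH:1][C@@H:11]([CH2:8][CH:10]=[CH2:4])[C:2](=[O:5])C=C1` Oxygen O5 sits on ring carbon C2 and carries the allyl chain, C4 then C10 then C8. C11 is the ring carbon next to C2, with one hydrogen, and C1 is the ring carbon beyond it. C9, across the ring from C2, carries the oxygen of the methyl carbonate group. The chain ends in the C10-C8 double bond.

Now I write down what has to change, one bond at a time. The C11-C8 bond forms. The O5-C4 bond breaks. C2-O5 rises to a double bond, so C2 becomes a ketone carbon. C4-C10 rises to a double bond. C10-C8 drops to a single bond. In the ring, C1-C9 rises to a double bond. C11-C2 and C11-C1 each drop to a single bond. C11 now holds its hydrogen and the chain. That settles the bookkeeping.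

As drawn, from left to right, this step is a Claisen-type [3,3]-sigmatropic rearrangement of an allyl vinyl or allyl aryl ether, sulfide or amine.

In the calculation the saddle point has a boat-shaped ring of six atoms. How high is that saddle point? Does its height stay put when I leave electronic energy for other kinds of energy? Where does the product lie against the reactant?

I fix the ground rules before any number. The setting, unless another is named: electronic energy, ωB97M-V/def2-TZVP//B3LYP-D3(BJ)/def2-SVP, the gas phase, with a barrier measured from the reactant at its lowest located minimum. I begin with the bare value: the saddle point stands at a 44.0 kcal/mol barrier in electronic energy above the reactant at its lowest located minimum at ωB97M-V/def2-TZVP//B3LYP-D3(BJ)/def2-SVP in the gas phase.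

I take the other kinds one at a time. Zero-point energy is next, and the calculation places the saddle point at a 42.2 kcal/mol barrier in electronic energy with zero-point energy above the reactant at its lowest located minimum at ωB97M-V/def2-TZVP//B3LYP-D3(BJ)/def2-SVP in the gas phase. Enthalpy comes after it, with a 42.0 kcal/mol barrier in enthalpy above the reactant at its lowest located minimum at ωB97M-V/def2-TZVP//B3LYP-D3(BJ)/def2-SVP in the gas phase. Free energy is the next kind, and here I find a 43.0 kcal/mol barrier in free energy (harmonic, 1 atm) above the reactant at its lowest located minimum at ωB97M-V/def2-TZVP//B3LYP-D3(BJ)/def2-SVP in the gas phase. The low modes get their own treatment, which brings a 42.7 kcal/mol barrier in free energy (low modes after Grimme, 1 atm) above the reactant at its lowest located minimum at ωB97M-V/def2-TZVP//B3LYP-D3(BJ)/def2-SVP in the gas phase.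

One choice remains, the standard state. For a dissolved species, the standard state of a free energy is the reference concentration at which that species is counted, where a gas is referred to a fixed pressure. Referred to that state, the harmonic treatment gives a 43.0 kcal/mol barrier in free energy (harmonic, 1 M) above the reactant at its lowest located minimum at ωB97M-V/def2-TZVP//B3LYP-D3(BJ)/def2-SVP in the gas phase. With the low modes after Grimme, the same state gives a 42.7 kcal/mol barrier in free energy (low modes after Grimme, 1 M) above the reactant at its lowest located minimum at ωB97M-V/def2-TZVP//B3LYP-D3(BJ)/def2-SVP in the gas phase.

That leaves where the step leads. The step shows a reaction energy that comes to 11.4 kcal/mol in electronic energy between the minima at the two ends of the path at B3LYP-D3(BJ)/def2-SVP in the gas phase. The step carries a reaction energy that comes to 10.4 kcal/mol in electronic energy between the minima at the two ends of the path at ωB97M-V/def2-TZVP//B3LYP-D3(BJ)/def2-SVP in the gas phase.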